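In `C/[CH:7]=[CH:8]/[CH:9]=[CH:1]/C.C1CC1[C:5](C1CC1)=[S:3]>>C[C@H:7]1[CH:8]=[CH:9][C@@H:1](C)[S:3][C:5]1(C1CC1)C1CC1`, a methyl group stands on each end of the diene unit of the left-hand molecule, at C7 and at C1, and two cyclopropyl rings stand on C5 of the right-hand molecule, the carbon that carries the sulfur atom S3. As drawn, from left to right, this step is a hetero-Diels-Alder reaction of a diene with a thiocarbonyl compound. The diene, `C/[CH:7]=[CH:8]/[CH:9]=[CH:1]/C`, is an open chain of six carbons, with the double bonds C7-C8 and C9-C1 joined through the single bond C8-C9, and both double bonds are drawn trans. The thiocarbonyl partner, `[S:3]=[C:5](C1CC1)C1CC1`, has its carbon-sulfur double bond at C5-S3. The product, `C[C@@H:1]1[CH:9]=[CH:8][C@H:7](C)[C:5](C2CC2)(C2CC2)[S:3]1`, is one molecule, built on a six-membered ring of five carbons and one sulfur. Two new bonds stand on the product side: C7-C5 forms between one diene end and the thiocarbonyl carbon, and C1-S3 forms between the other diene end and the sulfur. C7-C8, C9-C1 and C5-S3 each drop to a single bond. C8-C9 rises to a double bond, the one double bond of the ring. In the product, C7 and C1 are stereocentres, each bearing one hydrogen and its methyl group, and the drawing gives both a definite configuration.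

The two levels differ in how the energy is computed, not in the structures: the geometries are those of B3LYP-D3(BJ)/def2-SVP; electronic energies in the gas phase are used throughout; each reaction energy is taken between the separate, relaxed molecules of the two sides. This step's reaction energy reads -22.1 kcal/mol at B3LYP-D3(BJ)/def2-SVP and -16.5 kcal/mol at B3LYP-D3(BJ)/def2-TZVP; that is a shift of +5.6 kcal/mol. Within the class, over 160 counted steps, shifts run from +4.4 kcal/mol to +6.3 kcal/mol in eight cases of ten, with a median of +5.4 kcal/mol; this step is among those counted and lies inside that span. With a further step of this class in hand, add 5.4 kcal/mol to its reaction energy at B3LYP-D3(BJ)/def2-SVP to estimate the one at B3LYP-D3(BJ)/def2-TZVP, allowing 1.0 kcal/mol, that span's farthest reach from its median; what the margin covers is the shift's spread among the counted steps, not the error of either level. Worked on this step, -22.1 kcal/mol plus 5.4 kcal/mol makes -16.7 kcal/mol; at B3LYP-D3(BJ)/def2-TZVP the calculation gives -16.5 kcal/mol, a gap of 0.2 kcal/mol, inside the margin; taken over unchanged, the value at B3LYP-D3(BJ)/def2-SVP would lie 5.6 kcal/mol from the one at B3LYP-D3(BJ)/def2-TZVP. B3LYP-D3(BJ)/def2-TZVP puts this step's reaction energy too high: on the same geometries ωB97M-V/def2-TZVP gives -27.5 kcal/mol.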